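Take the reaction as drawn and read it with me: `C/[CH:4]=[N+:7](/C)[O-:2].COC(=O)[C:1](C(F)(F)F)=[O:9]>>COC(=O)[C@@:1]1(C(F)(F)F)[O:2][N:7](C)[C@@H:4](C)[O:9]1`. What sits on the reacting atoms? Start with the left-hand molecule. C4 carries one hydrogen and one methyl group, and it is doubly bonded to N7. N7 carries a second methyl group and O2. As drawn, N7 has a formal positive charge and O2 a formal negative charge. Now the right-hand molecule. C1 is doubly bonded to O9, and you find two groups on it: a trifluoromethyl group and the ester group, joined to C1 through the ester's carbonyl carbon. So C1 carries no hydrogen. O9 has no other neighbour besides C1. The step drawn here, read from left to right, is a 1,3-dipolar cycloaddition of a nitrone to a carbonyl group.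

Which bonds change? Walk round the ring of the product: C1, O2, N7, C4, O9, and back to C1. The drawn product holds a five-membered ring, made of two carbons, two oxygens and one nitrogen. Now compare that ring with the two starting molecules. C4-O9 is a new bond, and it joins the carbon end of the left-hand molecule to the oxygen of the right-hand one. O2-C1 is the other new bond, and it joins the oxygen of the left-hand molecule to the carbon of the right-hand one. So two bonds form, and each links the two molecules. What happens to the double bonds? C4-N7 drops to a single bond, and O9-C1 drops to a single bond. Does anything leave? No: every atom of both molecules stays in the product, and no bond breaks as drawn.

What do the reacting atoms carry in the product? C1 now has four single bonds, to O2, O9, the trifluoromethyl group and the ester group. C4 has four single bonds too, to N7, O9, its hydrogen and its methyl group. N7 keeps its methyl group and its bond to O2, and the formal charges of the left-hand molecule are gone. The product as drawn has C1 and C4 as stereocentres. The transition state of this step has the shape exo, with the ester's carbonyl group turned s-trans to the reacting O9-C1 double bond.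

Energies are electronic, at B3LYP-D3(BJ)/def2-SVP in the gas phase, counted from the complex of the two partners; how far a bond has come means the share made of its change in Wiberg bond order between the path's two ends. 12.1 kcal/mol up to the saddle point, -5.0 kcal/mol from end to end of the path. At the saddle point C4-O9 measures 1.99 Å (bond order 0.35) and O2-C1 measures 1.74 Å (bond order 0.57). 47%: so far, on the mean, the two forming bonds have come at the saddle point; over 31 steps of the class, computed alike, the median is 47%, and the middle eight tenths run from 44% to 49%: this step lies inside that span. These steps split at their median reaction energy, -6.6 kcal/mol: the more downhill half has its saddle points at a median of 46%, the other half at 47%: within a point of each other: in this class the two halves do not part; this step is of the less downhill half. Three classes, computed alike and ordered by their median reaction energies, each with that median and, behind it, the median of how far the bonds have come at its saddle points: a 1,3-dipolar cycloaddition of a nitrile imine to an alkyne, 156 steps: -108.0 kcal/mol, 15%; a four-electron ring opening of a 2H-oxete, 224 steps: -27.5 kcal/mol, 48%; this step's class, 31 steps: -6.6 kcal/mol, 47%. Eight of ten or more of the steps of this step's class keep within 3 points of its median; allow for as much on a next step of the class.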